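The step as drawn is `c1(C#N)cc(c(c(c1)C)Oc1ccnc(n1)S(=O)(CC(N(c1[c:2]cc(C#N)cc1F)C[CH:8]=[CH2:6])=O)=O)C>>N#Cc1cc(C)c(c(C)c1)Oc1nc(ncc1)S(CC(=O)N1c2c(F)cc(c[c:2]2[CH2:6][CH:8]C1)C#N)(=O)=O`. In the reactant, C2 is the radical centre on the aryl ring. It carries no hydrogen, and it stands next to the ring carbon that bears the amide nitrogen. Fluorine sits on the other ring carbon next to that nitrogen-bearing position, and the cyano group stands meta to C2. The amide nitrogen also carries a methylene group, which joins it to C8, and C8 is double-bonded to the terminal carbon C6. On the acyl side, a methylene group links the amide carbonyl to a sulfonyl group on a pyrimidine ring, and that ring carries an aryloxy group. In kind, the step is a six-membered ring closure by an aryl radical on an allyl group.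

Between the drawn structures, C6-C2 forms and C6-C8 becomes a single bond. In the product, the radical centre is C8. Two questions about geometry are open. How far apart are C6 and C2 at the saddle, and how does the C6-C8 distance there compare with the one in the reactant? The reactant has a C6-C8 distance of 1.33 Å at the path's reactant end. The transition state has C6-C2 of length 2.38 Å in the transition structure and C6-C8 at 1.34 Å in the transition state. The optimised product has a C6-C2 distance of 1.51 Å at the product end of the path and C6-C8 at 1.49 Å at the path's end.

That leaves the energy: how high is the saddle point, and where does the step finish? The source of both energies and geometries is a neural network potential, OrbMol v2. In what follows, barriers count from the minimum at the start of the path, as gas-phase electronic energy. The calculation assigns this closure a barrier of 1.4 kcal/mol. For the step as a whole, it gives a -42.9 kcal/mol reaction energy between the minima at either end. The barrier belongs to one initial conformer. The potential approximates ωB97M-V in def2-TZVPD.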